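Let us put on the board what the forecaster could see: the two drawn structures, the list of bonds that change, the level and the medium. No number of the calculation was in view. The reactant is `[H]/N=C(N)\[CH:6]=[C:4](\[NH2:8])[CH2:1]C` and the product is `[H]/N=C(/N)[CH:6]([C-:4]=[NH2+:8])[CH2:1]C`.

We read the drawings ourselves. In the reactant the methylene carbon C1 of the ethyl group is bonded to C4, which also bears the amino nitrogen N8 and is doubly bonded to C6. In the product C1 is bonded to C6. So C1-C6 forms and C1-C4 breaks. C4-C6 drops to a single bond, and C4-N8 rises to a double bond, with a formal negative charge on C4 and a formal positive charge on N8. The reacting atoms C1, C4 and C6 make a ring of three atoms at the transition state.

Now the forecast. The forecaster reasoned that the product is an amino-substituted carbene written with separated charges. It reasoned that carbenes collapse to alkenes readily by such shifts, so the present direction should cost a great deal of energy. The forecaster thought that the amino group would steady the product by donation from its lone pair. It reasoned that the amidine group would give up its conjugation with the alkene once C6 is tetrahedral, which should push the product and the transition state upward. The forecaster held that an ethyl group should be a poor bridging group, so the three-centre arrangement would be costly. The barrier was expected to consist mostly of the cost of making the product. From there the forecaster concluded that the transition state should look like the product. It therefore expected the new bond from the ethyl carbon to be the shorter of the two bridging contacts.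

We turn to the geometry at the saddle point. The calculation gives 2.09 Å for C1-C6 and 1.99 Å for C1-C4 at the transition state. For anything beyond distances we need a convention: charges are IAO charges and bond orders are Wiberg bond orders in the IAO basis, at B3LYP-D3(BJ)/def2-SVP on the data set's geometries. With that in hand the calculation gives a C1-C6 bond order of 0.43 at the transition state and a C1-C4 bond order of 0.46. On how far each has come: C1-C6 has made 44% of its change in bond order, and C1-C4 has made 56% of its change in bond order. The two bonds that only change order show a C4-N8 bond order of 1.33 and a C4-C6 bond order of 1.43. The calculation also gives a synchronicity of 0.89 at the transition state.

How high does all this stand? A word on bookkeeping: energies are given in electronic energy at B3LYP-D3/TZVP in the gas phase, unless something else is named, and a barrier is counted from the reactant as the data set optimised it on its own. The energies are the RGD1 data set's own, at B3LYP-D3/TZVP; the set assigned the saddle point to this reaction with a trained classifier and reports no path followed from it at a DFT level; bond orders and charges are ours, at B3LYP-D3(BJ)/def2-SVP on the data set's geometries. The calculation gives a 79.4 kcal/mol barrier in electronic energy at B3LYP-D3/TZVP in the gas phase (above the reactant as the data set optimised it on its own). For the two sides against each other it gives a reaction energy of 36.7 kcal/mol in electronic energy at B3LYP-D3/TZVP in the gas phase (between the molecules of the two sides, each as the data set optimised it on its own). For the way back it gives a 42.6 kcal/mol reverse barrier in electronic energy at B3LYP-D3/TZVP in the gas phase (above the product as the data set optimised it on its own). At this level the cost of making the product is the smaller part of the barrier, not most of it as the forecaster expected.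

Now we go down the board, item by item. On the height: the blind forecast of 62.0 kcal/mol for the barrier in electronic energy at B3LYP-D3/TZVP in the gas phase (above the reactant as the data set optimised it on its own) came out 17.4 kcal/mol too low. On the bond that forms: the blind forecast of 1.85 Å for C1-C6 at the transition state came out 0.24 Å too short. On the bond that breaks: the forecast of 2.05 Å for C1-C4 came out 0.06 Å too long, which counts as a hit. On where the saddle point stands between the two sides: the blind forecast that the transition state would be late does not hold: the saddle point is central.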